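`CCC[C:6](=[O:5])[CH:3]=[C:10]=[O:8].C1C[C:9](=[O:7])C1>>CCC[C:6]1=[CH:3][C:10](=[O:8])[O:7][C:9]2(CCC2)[O:5]1`

`FC(F)(F)[C:6]([CH:3]=[C:10]=[O:8])=[O:5].C1C[C:9](=[O:7])C1>>FC(F)(F)[C:6]1=[CH:3][C:10](=[O:8])[O:7][C:9]2(CCC2)[O:5]1`

One class holds both reactions shown: taken from left to right as drawn, either one is a [4+2] cycloaddition of an alpha-oxoketene with a carbonyl compound to a 1,3-dioxin-4-one.

The single change between the two reactions is one group: propyl in the propyl member, trifluoromethyl in the trifluoromethyl member. On the left-hand side of each reaction stand two separate molecules. One is the alpha-oxoketene, in which C6 is double-bonded to O5 and singly bonded to C3, and C3 is double-bonded to C10, the ketene carbon bearing O8. The other is cyclobutanone, whose carbonyl carbon C9 is double-bonded to O7. On the right-hand side stands one molecule, in which a six-membered ring holding two oxygen atoms shares a single carbon with a four-membered carbon ring. The larger ring runs from O5 through C6, C3, C10 and O7 to C9, which is bonded back to O5. Two bonds are new on the right-hand side: O5-C9 forms and C10-O7 forms. O5-C6, C3-C10 and C9-O7 each drop to a single bond, and C6-C3 rises to a double bond. On both sides the changed group stands directly on C6, an atom whose bonds change, and next to O5, which takes one of the new bonds.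

Both reaction energies are defined alike: the difference between the separate, relaxed molecules of the two sides, with the left-hand side subtracted; neither the kind of energy nor the medium changes: each number is an electronic reaction energy in the gas phase; lower means more negative or less positive, and a lower member is named only where the two differ by more than 1.0 kcal/mol; the four numbers rest on the structures optimised at B3LYP-D3(BJ)/def2-SVP.

At B3LYP-D3(BJ)/def2-SVP the reaction energy of the propyl member is -30.9 kcal/mol and that of the trifluoromethyl member -29.9 kcal/mol; with a difference of 1.0 kcal/mol no lower member is named.

For the reaction energy at ωB97M-V/def2-TZVP the calculation returns -30.3 kcal/mol for the propyl member and -29.1 kcal/mol for the trifluoromethyl member; the propyl member's reaction energy is the lower of the two, by 1.2 kcal/mol.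

The trifluoromethyl member's reaction energy less the propyl member's equals the energy of an exchange on paper, in which the trifluoromethyl member's reaction runs forwards and the propyl member's backwards.

The propyl member's reaction energy shifts by +0.6 kcal/mol between B3LYP-D3(BJ)/def2-SVP and ωB97M-V/def2-TZVP; the trifluoromethyl member's shifts by +0.8 kcal/mol; that takes the difference from +1.0 kcal/mol to +1.2 kcal/mol: a change of 0.2 kcal/mol.

Within the class (824 counted pairs from 468 reactions), signs aside, the median is 1.3 kcal/mol for a reaction energy's shift and 0.6 kcal/mol for a difference's change, and 1.4 kcal/mol bounds the change in eight pairs out of ten; of 551 pairs with a lower member at B3LYP-D3(BJ)/def2-SVP, that member is still the lower at ωB97M-V/def2-TZVP in 472, the other one in 1, and the call is too close in 78; the pairs counted for the class include this pair.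

In the case of one more pair from this class, estimate the difference at ωB97M-V/def2-TZVP by the one at B3LYP-D3(BJ)/def2-SVP; eight times out of ten the two lie within 1.4 kcal/mol; the lower member stays the lower in 472 of 551 pairs that can be ranked; single reaction energies are shifted at least twice as much, 1.3 kcal/mol against 0.6 kcal/mol in the median; the counts compare one setting with the other and give no verdict on either level.

The rule, applied to this pair, misses by 0.2 kcal/mol, within the 1.4 kcal/mol allowed; and a ranking is possible at ωB97M-V/def2-TZVP (the propyl member lower) but not at B3LYP-D3(BJ)/def2-SVP.

How often such an estimate holds was counted on some computed cases of the class; for further cases it may hold less often.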